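At the reactant end of the path two separate molecules stand side by side. One is the ylide `C/[N+:5]([CH2-:6])=[CH:9]\C#N`, in which the positively charged N5 carries a methyl group and lies between two carbon ends: the methylene carbon C6, drawn with the negative charge, and C9, which bears a cyano group. The other is the alkene `C/[CH:7]=[CH:2]/C#N`, whose double bond joins C7, the carbon with the methyl group, to C2, the carbon with the cyano group. The product `C[N:5]1[CH2:6][C@@H:2](C#N)[C@H:7](C)[C@H:9]1C#N` is a five-membered ring with one nitrogen atom in it. Reading the drawn structures against one another, C9-C7 forms and C6-C2 forms. C7-C2 and N5-C9 each drop to a single bond. C6-N5 is drawn single on both sides. The arrangement treated in this case is the endo one.

Three questions remain open once the structures have been read. Where on the path does the transition state lie? How high is the barrier? And where does each of the two new bonds stand at given points of the path?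

Two conventions are needed for what comes next. For the energies, the level is B3LYP-D3(BJ)/def2-SVP in the gas phase and the energies are given in electronic energy, unless something else is named; a barrier is counted from the complex of the two partners. For the bonds, the bond orders are of Wiberg's kind, in the IAO basis.

The path is followed from the reactant end, and the things to look at are the two carbon-carbon distances between the partners and the energy that goes with them. In the calculation, 27% into the stretch of the path in which the bonds change, the electronic energy at B3LYP-D3(BJ)/def2-SVP in the gas phase stands at 3.5 kcal/mol above the complex of the two partners; C9-C7 is 2.44 Å long (bond order 0.21), C6-C2 is 2.58 Å long (0.15).

The next matter is the location of the top of the profile. On this the computed path is explicit: the transition state comes at 38% of the stretch of the path in which the bonds change. In terms of the bonds themselves, judged by how far the bond changes have come, the transition state is early. The height of that point comes out as a 4.2 kcal/mol barrier in electronic energy above the complex of the two partners at B3LYP-D3(BJ)/def2-SVP in the gas phase. A single-point refinement on the same geometries yields a 5.1 kcal/mol barrier in electronic energy above the complex of the two partners at ωB97M-V/def2-TZVP//B3LYP-D3(BJ)/def2-SVP in the gas phase.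

Is there a resting place between the closing of one bond and that of the other? According to the computed profile, the path has a single stage.

What can be said of the progress of each new bond is limited to where each passes its own midpoint. For the bond at the cyano-bearing end of the ylide, C9-C7 reaches half of its change at 52% of the stretch of the path in which the bonds change. For the bond at the methylene end, C6-C2 reaches half of its change at 58% of that stretch.

Beyond the top, the same two distances and their bond orders are again the quantities to inspect, now on the product side of the saddle point. There, 50% into the stretch of the path in which the bonds change, the electronic energy at B3LYP-D3(BJ)/def2-SVP in the gas phase stands at 2.8 kcal/mol above the complex of the two partners; C9-C7 is 2.16 Å long (bond order 0.46), C6-C2 is 2.32 Å long (0.37).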